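Student: What happens along the path when this open chain closes into a ring?

Tutor: Start with the bonds in `CC(C)(C)/[C:9]([CH:8]=[CH2:6])=[CH:1]/[C:2](C)=[C:3]=O>>CC(C)(C)[C:9]1=[CH:8][CH2:6][C:3](=O)[C:2](C)=[CH:1]1`: C3-C6 forms, and no bond is drawn as breaking. Read the chain from its methylene end. C6 is double-bonded to C8, C8 is joined to C9, C9 is double-bonded to C1, C1 is joined to C2, and C2 is double-bonded to C3, which also carries the oxygen through a double bond. So C3 and C6 are the two ends of the chain, and linking them closes the ring. The other changes can be read from the drawing too. C2-C1 rises to a double bond. C9-C8 rises to a double bond. C3-C2 drops to a single bond. C1-C9 drops to a single bond. C8-C6 drops to a single bond. The methyl group stays on C2 and the tert-butyl group stays on C9. In the drawn product, C6 is a methylene carbon bonded to C8 and C3, and C3 is a carbonyl carbon bonded to C6 and C2. The drawn product holds a six-membered ring. As drawn, from left to right, this step is a six-electron ring closure of a dienylketene to a cyclohexa-2,4-dienone.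

One convention for the numbers: barriers are counted from the minimum at the reactant end of the path; unless something else is named they are given in electronic energy, in the gas phase, at B3LYP-D3(BJ)/def2-SVP. A second one for the bonds: by bond order is meant the Wiberg bond order in the IAO basis, by charge the IAO charge.

Now we can go along the path. Where does the transition state lie? The transition state comes at 39% of the stretch of the path in which the bonds change. The bond to look at there is C3-C6: at 39% of the stretch of the path in which the bonds change the electronic energy at B3LYP-D3(BJ)/def2-SVP in the gas phase is 6.4 kcal/mol above the minimum at the reactant end of the path, with C3-C6 at 2.21 Å (bond order 0.27).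

How high is this barrier? The climb comes out as a 6.4 kcal/mol barrier in electronic energy above the minimum at the reactant end of the path at B3LYP-D3(BJ)/def2-SVP in the gas phase. Beside it stands a 10.2 kcal/mol barrier in electronic energy above the minimum at the reactant end of the path at ωB97M-V/def2-TZVP//B3LYP-D3(BJ)/def2-SVP in the gas phase.

How far has the bond change come at the transition state? Judged by how far the bond change has come at the transition state, 26% (under 40% early, over 60% late), the transition state is early; the per cent of the stretch says where it lies on the way, which is another measure. The path has a single stage.

At what point on the way is C3-C6 half changed? C3-C6 is half changed at 55% of the stretch of the path in which the bonds change.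

Stay with C3-C6 and the atoms C3 and C6 for one more look: at 94% of the stretch of the path in which the bonds change the electronic energy at B3LYP-D3(BJ)/def2-SVP in the gas phase is 21.2 kcal/mol below the minimum at the reactant end of the path, with C3-C6 at 1.65 Å (bond order 0.90). At 94% of that stretch the path is not yet at its end: the energy there lies 14.4 kcal/mol above the minimum at the product end of the path. The step as drawn comes with a -35.6 kcal/mol reaction energy in electronic energy between the minima at the two ends of the path at B3LYP-D3(BJ)/def2-SVP in the gas phase.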